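How high is the barrier when the dichlorophenyl ring of this molecule turns against its isoxazole? Start from the drawing.

`O=C(O)c1ccc2c(c1)sc(n2)N1C[C@@H](CC1)O[CH2:6][c:9]1c(C2CC2)o[n:7][c:5]1-[c:3]1[c:2]([Cl:8])ccc[c:1]1[Cl:4]`

The moving part is C5-C3, the bond that joins the isoxazole, through C5, to the dichlorophenyl ring, through C3. The origin of energies and geometries is OrbMol v2, which is a neural network potential. The isoxazole also bears a cyclopropyl group, and an ether arm runs from it to a pyrrolidine on a benzothiazole carboxylic acid. No bond forms or breaks: this is a turn about the bond linking two aromatic rings, through the flat form. Next to the axis, C2 bears a chlorine, C1 bears a chlorine, C9 bears a methylene carbon and N7 is bare. In the flat form C9 lines up with C1, and N7 with C2.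

A forecaster studied this drawing and reasoned that two chlorines flanking the axis ruled out a flat start, since the weak conjugation between the rings could not compete with them. The forecaster placed the start a little short of perpendicular, as the two sides of the isoxazole were unequal and the ether arm could settle against one chlorine. In the flat form the worst contact looked to be Cl4 against the methylene on C9, with hydrogens such as H6, and splaying that methylene outward promised only partial relief. On the other edge Cl8 faced N7, which carries no hydrogen, and the forecaster judged that contact much softer, apart from some electrostatic repulsion from its lone pair. The wide exterior angles of the five-membered ring, a stretch of the central bond and a bending apart of the rings all seemed to help, and regained conjugation offset a little of the cost. Even so, a chlorine passing a methylene remained a severe clash, and on that balance the forecaster committed to a figure for the barrier.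

Here is what the calculation found. The potential was built to copy ωB97M-V in def2-TZVPD. Before the turn the twist of one ring against the other is about 75°, at the transition state 1°, after the turn about 75°. On the twist at the start the forecaster said 77°, which is about 2° too wide. The torsion C9-C5-C3-C2 is 180° at the transition state. Before the turn C5-C3 is 1.48 Å, at the transition state 1.51 Å, after the turn 1.48 Å. The angle N7-C5-C3 goes from 121° through 113° in the transition state to 120°. On the edge where C9 faces C1, the closest contact at the transition state is H6···Cl4 at 2.43 Å. Where N7 passes C2, the nearest approach is N7···Cl8 at 2.70 Å. Numbers mean gas-phase electronic energy, measured from the starting form. The ring crosses a 22.1 kcal/mol barrier. The path was followed from a single starting conformer. The guess for the barrier, 15.0 kcal/mol, came out 7.1 kcal/mol too low. The end minus the start is 0.0 kcal/mol, too little to call one the lower. Only this passage was computed, not the one that brings C9 past C2.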